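Let us take this case from the forecaster's chair. What could the forecaster see? Only the drawn structures, the list of bonds that change, and the question asked; no number of any calculation. The reactant is `C[N:2]1[C:8](=O)[C:5]1(N)[O:7]C` and the product is `C/[N:2]=[C:5](/N)[C:8](=O)[O:7]C`. You can read the job off the drawings. In the reactant N2, C8 and C5 make a small ring, and C5 carries an amino group and the methoxy oxygen O7. In the product the ring is gone. C8-N2 breaks, C5-O7 breaks, C8-O7 forms, and C5-N2 rises to a double bond. The four reacting atoms make a ring of four at the transition state.

How did the reasoning go? The forecaster pictured O7 swinging toward C8 as a nucleophile while the bond from C8 to N2 stretched. The forecaster reasoned that the amino group would feed its lone pair into C5 as O7 departed, and that this should ease the barrier. The forecaster thought the carbonyl group would make C8 ready to accept O7. The forecaster argued that three bonds changing at once in a tight arrangement should cost energy, but it reasoned that opening the ring and the helping groups would keep the barrier from being extreme. For the geometry, the forecaster expected the new bond to O7 to stand well short of its final ester length, and it expected the amide bond to be stretched. The forecaster concluded that changes of that size on both sides should make the transition state central.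

Now the calculation. What does the geometry of the saddle point look like? The calculation gives lengths of 2.14 Å for C8-N2 and 1.68 Å for C5-O7 and 2.24 Å for C8-O7 at the transition state. Before you weigh the bonds you need the convention: charges are IAO charges and bond orders are Wiberg bond orders in the IAO basis, at B3LYP-D3(BJ)/def2-SVP on the data set's geometries. On the amide bond and the methoxy bond: the bond order of C5-O7 at the transition state, 0.53, is larger than that of C8-N2, 0.22. For the new bond the calculation gives a bond order of 0.16 for C8-O7 at the transition state, and for the bond between the ring nitrogen and the amino-bearing carbon it gives a bond order of 1.40 for C5-N2. How far has each bond come? On the amide bond and the new ester bond: C8-N2 has made 85% of its change in bond order, and C8-O7 has made 13% of its change in bond order. On the methoxy bond: C5-O7 has made 47% of its change in bond order. Over the set, the three forming and breaking bonds have made 49% of their change in bond order on average.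

Next you need energies, and a word on them: what follows is electronic energy at B3LYP-D3/TZVP in the gas phase wherever nothing else is named, with each barrier counted from the reactant as the data set optimised it on its own. The RGD1 data set reports no path followed from this saddle point at a DFT level; it assigned the saddle point to this reaction with a trained classifier; the energies, at B3LYP-D3/TZVP, are the set's own, and the bond orders and charges are ours, at B3LYP-D3(BJ)/def2-SVP on the set's geometries. The data set lists this step in the opposite direction: the side told here as the reactant is the one that it lists as the product, and the barrier told here is counted from the data set's own energies of the saddle point and of that side. How high is the climb? The calculation gives a barrier of 41.4 kcal/mol in electronic energy at B3LYP-D3/TZVP in the gas phase (above the reactant as the data set optimised it on its own). For the two sides it gives a -40.0 kcal/mol reaction energy in electronic energy at B3LYP-D3/TZVP in the gas phase (between the molecules of the two sides, each as the data set optimised it on its own). The way back has an 81.5 kcal/mol reverse barrier in electronic energy at B3LYP-D3/TZVP in the gas phase (above the product as the data set optimised it on its own).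

Now the verdicts, item by item. On the barrier: the blind forecast of 33.0 kcal/mol for the barrier in electronic energy at B3LYP-D3/TZVP in the gas phase (above the reactant as the data set optimised it on its own) was 8.4 kcal/mol too low. On the amide bond: the blind forecast of 1.85 Å for C8-N2 at the transition state was 0.29 Å too short. On the new bond to oxygen: the forecast of 1.95 Å for C8-O7 was 0.29 Å too short. On the look of the transition state: the blind forecast that the transition state would be central holds: the saddle point is central.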